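In `C[C:3](=O)[O:9]/[C:6](C)=[CH:8]\[C:5](c1ccncc1)=[O:2]>>C[C:3](=O)[O:2]/[C:5](c1ccncc1)=[CH:8]\[C:6](C)=[O:9]`, one bond has to be made, O2-C3, and one has to be broken, O9-C3. Both belong to the same carbon: C3 is the carbonyl carbon of an acetyl group, and it keeps its methyl group and its own carbonyl oxygen on both sides of the arrow. In the reactant that group stands on O9, and O9 stands on C6, which also carries a methyl group and is joined by a double bond to C8. C8 bears one hydrogen and a single bond to C5. C5 is a ketone carbon: it carries O2 as its carbonyl oxygen and a six-membered ring with one nitrogen atom, joined at the carbon opposite that nitrogen. The double bond is drawn with O9 and C5 cis to each other. One can walk from C3 through O9, C6, C8 and C5 to O2 along a chain of six atoms, and the acetyl group ends up at the other end of that chain.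

The oxygen that takes up C3 starts as a carbonyl oxygen, and the oxygen that lets it go starts as the single-bonded oxygen of an ester. The drawn valences fix the rest. At the O9 end, C6-O9 rises to a double bond and C8-C6 drops to a single bond. At the O2 end, O2-C5 drops to a single bond and C5-C8 rises to a double bond. The product is again an ester of an enol: C6 is now the ketone carbon, with its methyl group and O9 as carbonyl oxygen, and C5 bears the six-membered ring and the acetylated O2, with O2 and C6 drawn cis across the new double bond. The sequence of bonds along the chain is the same on both sides of the arrow; what differs is which end bears the methyl group and which the six-membered ring. How high is the saddle point between these two structures?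

No structure was relaxed in a solvent: each number there rests on single points at the gas-phase geometries and is set against the gas phase; energies are electronic, at B3LYP-D3(BJ)/def2-SVP, the barrier counted from the minimum at the reactant end of the path; 0.5 kcal/mol or less counts as about the same. For the passage of C3 from O9 to O2 the calculation finds a barrier of 12.0 kcal/mol in the gas phase. In acetonitrile the conductor-like model raises the barrier by 0.4 kcal/mol and SMD leaves it unchanged to the tenth of a kcal/mol: both count as about the same as in the gas phase. In toluene the conductor-like model raises the barrier by 0.2 kcal/mol and SMD lowers it by 0.2 kcal/mol: both count as about the same as in the gas phase. Acetonitrile and toluene leave the barrier about where the other does, 0.2 kcal/mol apart, both in the conductor-like model. By charge is meant the IAO charge. The labelled atoms are the acetyl carbon C3, the oxygens O2 and O9, and the chain carbons C5, C8 and C6; at them O2-C3 forms, O9-C3 breaks, C5-C8 rises to a double bond, C6-O9 rises to a double bond, O2-C5 drops to a single bond and C8-C6 drops to a single bond. Signs aside, the labelled atoms bear 0.13 e more charge at the transition state than at the reactant end of the path. In every 100 steps computed alike whose labelled atoms bear over 0.10 e more charge, signs aside, at the transition state, acetonitrile in the conductor-like model lowers the barrier in 62, raises it in 17 and leaves it about the same in 21: this step belongs to the 21 with about the same barrier; in SMD acetonitrile leaves this step's barrier about the same.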